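Which bonds have to be made and which broken in `C[c:7]1[n:9][n:5][cH:10][n:4][n:1]1.CC(=O)N(C)[C:11](C)=[CH2:3]>>CC(=O)N(C)[C@:11]1(C)[C@H:10]2[N:5]=[N:9][C@:7](C)([N:1]=[N:4]2)[CH2:3]1`?

As drawn, from left to right, this step is a Diels-Alder reaction of an azine with an alkene.

Two new bonds have to be made, C7-C3 and C10-C11, and it helps to take the partners one at a time. The left-hand molecule is a six-membered ring of four nitrogens and two carbons, with the nitrogens in two adjacent pairs. Of its two carbons, C7 carries a methyl group and C10 a hydrogen; they stand opposite each other across the ring, with N1 and N4 on one side and N9 and N5 on the other. The other molecule is an open chain built on one carbon-carbon double bond, C3-C11. C3 is a methylene end with two hydrogens. C11 carries a methyl group and a nitrogen, and that nitrogen in turn carries a methyl group and an acetyl group.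

Now the bonds that are lost. Look for a link between two atoms that is gone on the product side and you find none: what gives way is bond order. C3-C11 drops to a single bond. In the old ring, C7-N1, C7-N9, N4-C10 and N5-C10 each drop to a single bond, while N1-N4 and N9-N5 each rise to a double bond. The product side holds one molecule, a cage: C7 and C10 are its bridgeheads, and three bridges of two atoms each join them, namely N1-N4, N9-N5 and C3-C11.

Only the level of the energy changes: the geometries are those of B3LYP-D3(BJ)/def2-SVP; the comparison is of electronic energies in the gas phase; by reaction energy is meant the difference between the separate, relaxed molecules of the two sides. This step's reaction energy is -6.9 kcal/mol at B3LYP/def2-SVP and -18.3 kcal/mol at B3LYP-D3(BJ)/def2-SVP: the reaction energy shifts by -11.4 kcal/mol. In this class, with 586 steps counted, the median shift is -10.4 kcal/mol and eight of ten fall between -12.3 kcal/mol and -8.6 kcal/mol; among those counted, this step lies inside that span. Given a further step of the class, the estimate of the reaction energy at B3LYP-D3(BJ)/def2-SVP is the value at B3LYP/def2-SVP less 10.4 kcal/mol, usually to within 1.9 kcal/mol (how far the span above reaches from its median); that margin is on the change of level alone. Worked on this step, -6.9 kcal/mol less 10.4 kcal/mol makes -17.3 kcal/mol; the calculation at B3LYP-D3(BJ)/def2-SVP has -18.3 kcal/mol; the difference, 1.0 kcal/mol, is inside the margin.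

How often such an estimate holds was counted on some computed cases of the class; for further cases it may hold less often.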